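`CC(=O)O/[CH:7]=[CH:6]\[O:1][CH2:9]/[CH:5]=[CH:8]/C`

Two bonds carry this rearrangement: C7-C8 forms and O1-C9 breaks. The starting material is `CC(=O)O/[CH:7]=[CH:6]\[O:1][CH2:9]/[CH:5]=[CH:8]/C`, an allyl vinyl ether with an acetate on the vinyl carbon C7 and a methyl group on the allyl carbon C8. The chain from C7 runs through C6, O1, C9 and C5 to C8, so joining the two ends draws the reacting atoms into a ring of six atoms, and the calculation locates this saddle point in a boat shape. Around that ring the remaining bonds shift by one place. C6-O1 rises to a double bond, which gives the aldehyde. C9-C5 rises to a double bond, which gives the terminal vinyl group. C7-C6 drops to a single bond, and C5-C8 drops to a single bond. The product is `CC(=O)O[C@@H:7]([C@H:8](C)[CH:5]=[CH2:9])[CH:6]=[O:1]`, with two new stereocentres next to each other at C7 and C8.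

How high is the climb to this boat? And does one saddle point give one number, or several, when the same structures are handed to different methods? An energy needs its convention stated: unless something else is named, an energy here is an electronic energy at ωB97M-V/def2-TZVP on geometries from B3LYP-D3(BJ)/def2-SVP in the gas phase, and a barrier is counted from the reactant at its lowest located minimum. On those terms the rearrangement has a barrier in electronic energy above the reactant at its lowest located minimum at ωB97M-V/def2-TZVP//B3LYP-D3(BJ)/def2-SVP in the gas phase that comes to 32.7 kcal/mol.

What do the other methods say about the same geometries? Side by side, keeping the structures of the saddle point and of the minima on both sides as B3LYP-D3(BJ)/def2-SVP gave them, the barrier in electronic energy above the reactant at its lowest located minimum in the gas phase is 27.3 kcal/mol at B3LYP-D3(BJ)/def2-SVP, 33.1 kcal/mol at M06-2X/6-311+G(d,p), 33.9 kcal/mol at M06-2X/def2-TZVP, 31.9 kcal/mol at ωB97X-D/6-311+G(d,p) and 32.7 kcal/mol at ωB97M-V/def2-TZVP. Each value can also be set against the one that belongs to the geometries themselves. For one of the methods, in electronic energy in the gas phase, the change from B3LYP-D3(BJ)/def2-SVP to M06-2X/6-311+G(d,p)//B3LYP-D3(BJ)/def2-SVP raises the barrier, counted from the reactant at its lowest located minimum, by 5.8 kcal/mol. With the other basis set on that functional, in electronic energy in the gas phase, the change from B3LYP-D3(BJ)/def2-SVP to M06-2X/def2-TZVP//B3LYP-D3(BJ)/def2-SVP raises the barrier, counted from the reactant at its lowest located minimum, by 6.6 kcal/mol. For the remaining one, in electronic energy in the gas phase, the change from B3LYP-D3(BJ)/def2-SVP to ωB97X-D/6-311+G(d,p)//B3LYP-D3(BJ)/def2-SVP raises the barrier, counted from the reactant at its lowest located minimum, by 4.7 kcal/mol.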